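`Br[C:1]([CH:9]=[CH2:3])=[CH2:5].c1csc([CH:2]=[O:4])c1`

I start with the bonds. C3-C2 forms. C5-O4 forms. Those are the two new bonds, and they join `Br[C:1]([CH:9]=[CH2:3])=[CH2:5]` to `c1csc([CH:2]=[O:4])c1`.

Now the double bonds as drawn. C3-C9 drops to a single bond. C1-C5 drops to a single bond. C2-O4 drops to a single bond. C9-C1 rises to a double bond. I check this against the product, `Br[C:1]1=[CH:9][CH2:3][C@@H:2](c2cccs2)[O:4][CH2:5]1`. Good: the ring as drawn holds C1, C9, C3, C2, O4 and C5, with bromine on C1 and the thiophene ring on C2.

The reacting atoms form a ring of six at the transition state, and its shape is exo. That much I can take from the structures.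

What stays open? How high is the saddle point? And what do I mean when I say "the barrier" here? One saddle point, one set of geometries, yet several numbers can carry that name. I fix a convention before I quote anything: the level is ωB97M-V/def2-TZVP//B3LYP-D3(BJ)/def2-SVP in the gas phase and the energies are given in electronic energy, unless something else is named; a barrier is counted from the separated molecules.

With that settled, I commit to one number, and for this cycloaddition it is a barrier of 29.6 kcal/mol in electronic energy above the separated molecules at ωB97M-V/def2-TZVP//B3LYP-D3(BJ)/def2-SVP in the gas phase.

Next question: what do other levels say for the same geometries? I keep every structure frozen and change only the energy evaluation. Side by side, with the saddle point and the minima on both sides kept as optimised at B3LYP-D3(BJ)/def2-SVP, the barrier in electronic energy above the separated molecules in the gas phase comes to 24.0 kcal/mol at B3LYP-D3(BJ)/def2-SVP, 25.4 kcal/mol at M06-2X/6-31G(d), 28.9 kcal/mol at M06-2X/def2-TZVP, 21.8 kcal/mol at PBE0-D3(BJ)/def2-SVP and 29.6 kcal/mol at ωB97M-V/def2-TZVP.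

Five values, one saddle point. I want each one referred to the level that produced the geometry. How does each step away from it move the number? I take them one at a time.

The small-basis change of functional comes up: in electronic energy in the gas phase, the change from B3LYP-D3(BJ)/def2-SVP to M06-2X/6-31G(d)//B3LYP-D3(BJ)/def2-SVP raises the barrier, counted from the separated molecules, by 1.4 kcal/mol.

The same functional with the other basis set is next: in electronic energy in the gas phase, the change from B3LYP-D3(BJ)/def2-SVP to M06-2X/def2-TZVP//B3LYP-D3(BJ)/def2-SVP raises the barrier, counted from the separated molecules, by 5.0 kcal/mol.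

One functional remains, and there, in electronic energy in the gas phase, the change from B3LYP-D3(BJ)/def2-SVP to PBE0-D3(BJ)/def2-SVP//B3LYP-D3(BJ)/def2-SVP lowers the barrier, counted from the separated molecules, by 2.2 kcal/mol.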